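Question: for the rearrangement `[H]/N=[C:8](/N)[C:7](=C)/[C:4](C)=[N:3]/N>>[H]/N=[C:8](/N)[N:3](N)[C:4](C)=[C:7]=C`, which bonds change, and what does the barrier come to at each level applied to the optimised structures?

Answer. C8-N3 forms and C8-C7 breaks. C8 is the amidine carbon, which carries an imine nitrogen and an amino group. In the reactant `[H]/N=[C:8](/N)[C:7](=C)/[C:4](C)=[N:3]/N` it is attached to C7, a carbon that also holds a terminal methylene group and is joined to C4. C4 bears a methyl group and is doubly bonded to N3, and N3 carries an amino group. The amidine group therefore leaves C7 and arrives at N3, two atoms that are both attached to C4. In the same step C4-C7 rises to a double bond and C4-N3 drops to a single bond. The product `[H]/N=[C:8](/N)[N:3](N)[C:4](C)=[C:7]=C` holds an allene unit running from C4 through C7 to the methylene end, and N3 now has three single bonds, to C8, to C4 and to its amino nitrogen. At the saddle point the reacting atoms C8, N3, C4 and C7 form a ring of four atoms.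

How high is the barrier of this shift, and how does the reaction energy come out? An energy needs its convention before it is quoted: the level is B3LYP-D3(BJ)/def2-SVP in the gas phase and the energies are given in electronic energy, unless something else is named; a barrier is counted from the minimum at the reactant end of the path. For the geometry's own level the calculation finds a barrier of 69.9 kcal/mol in electronic energy above the minimum at the reactant end of the path at B3LYP-D3(BJ)/def2-SVP in the gas phase. Between the two ends of the path there is a reaction energy in electronic energy between the minima at the two ends of the path at B3LYP-D3(BJ)/def2-SVP in the gas phase that comes to 24.5 kcal/mol.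

What do the other levels give as single points on these optimised structures? Take the level of kindred name next. It yields a barrier of 69.4 kcal/mol in electronic energy above the minimum at the reactant end of the path at B3LYP/def2-SVP//B3LYP-D3(BJ)/def2-SVP in the gas phase, and set against B3LYP-D3(BJ)/def2-SVP, B3LYP/def2-SVP//B3LYP-D3(BJ)/def2-SVP moves the barrier, counted from the minimum at the reactant end of the path, by 0.5 kcal/mol, which counts as about the same, both in electronic energy in the gas phase. For the product end it has a reaction energy in electronic energy between the minima at the two ends of the path at B3LYP/def2-SVP//B3LYP-D3(BJ)/def2-SVP in the gas phase that comes to 24.0 kcal/mol.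

The remaining level comes with a barrier of 71.0 kcal/mol in electronic energy above the minimum at the reactant end of the path at M06-2X/def2-TZVP//B3LYP-D3(BJ)/def2-SVP in the gas phase. Its value for the two ends is a reaction energy in electronic energy between the minima at the two ends of the path at M06-2X/def2-TZVP//B3LYP-D3(BJ)/def2-SVP in the gas phase that comes to 22.8 kcal/mol. As for the shift, set against B3LYP-D3(BJ)/def2-SVP, M06-2X/def2-TZVP//B3LYP-D3(BJ)/def2-SVP raises the barrier, counted from the minimum at the reactant end of the path, by 1.1 kcal/mol, both in electronic energy in the gas phase.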